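The structures of `CCOc1ccc(-[c:2]2[n:9][n:8][n:7](C)[n:4]2)cc1>>CCOc1ccc([C:2]#[N+:4][N-:7]C)cc1.[N:9]#[N:8]` place two groups on the reacting atoms: a benzene ring on C2 and a methyl group on N7. The step drawn here, read from left to right, is a loss of dinitrogen from a 2,5-disubstituted tetrazole to a nitrile imine.

The reactant has a five-membered ring of one carbon and four nitrogens, and the ring runs from C2 to N9, N8, N7 and N4 and back to C2. The benzene ring on C2 carries an ethoxy group in the para position, and C2 bears no hydrogen. N7 is the one ring nitrogen with a substituent; N4, N8 and N9 carry none. C2 therefore has two nitrogen neighbours in the ring, N9 on one side and N4 on the other, and N8 stands between N9 and N7.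

Two ring bonds break, C2-N9 and N7-N8. They lie on either side of the pair N8 and N9, and this pair leaves as a molecule of its own, dinitrogen. No bond forms between atoms that were apart in the reactant: C2-N4 and N8-N9 join the same atoms on both sides of the arrow, and each is drawn as a triple bond in the products. What remains of the ring is an open chain of C2, N4 and N7. In it, C2 bears the benzene ring, N4 bears a formal positive charge, and N7 bears the methyl group and a formal negative charge.

Gas phase, electronic energies, barriers from the reactant at its lowest located minimum; the geometries come from B3LYP-D3(BJ)/def2-SVP. This step's barrier is 43.9 kcal/mol at B3LYP-D3(BJ)/def2-SVP and 51.3 kcal/mol at ωB97M-V/def2-TZVP: it moves by +7.4 kcal/mol. Its class, 125 steps computed alike, has a median of +7.9 kcal/mol for that change, with eight of ten from +6.8 kcal/mol to +9.0 kcal/mol: this step lies inside that span. For a next step of this class computed alike: add the class's median to the barrier at B3LYP-D3(BJ)/def2-SVP and allow for 1.1 kcal/mol: so near the sum came to the barrier at ωB97M-V/def2-TZVP in eight of ten or more of these steps. Held against this step: the sum, 51.8 kcal/mol, lies 0.5 kcal/mol from the barrier at ωB97M-V/def2-TZVP, 51.3 kcal/mol: inside the allowance.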